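`C=[C:7]([C:2]#N)/[C:5](C)=[N:9]/N`

Look at the ring in which everything happens. At the saddle point the reacting atoms, C2, C7, C5 and N9, close a ring of four, and every bond that changes lies on its edge. Here is the step with its labels: `C=[C:7]([C:2]#N)/[C:5](C)=[N:9]/N>>C=[C:7]=[C:5](C)[N:9](N)[C:2]#N`.

What do you read off the reactant `C=[C:7]([C:2]#N)/[C:5](C)=[N:9]/N`? C7 carries the cyano group through C2, it carries a terminal methylene group by a double bond, and it is joined by a single bond to C5. C5 bears a methyl group and is doubly bonded to N9, which holds an amino group. Now read the product `C=[C:7]=[C:5](C)[N:9](N)[C:2]#N`. Where has the cyano group gone? It stands on N9. So C7-C2 breaks and N9-C2 forms: the cyano carbon walks from one corner of the ring to the corner opposite. The two edges in between answer in kind. C5-C7 rises to a double bond, which leaves C7 with two double bonds, one on each side. C5-N9 drops to a single bond.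

That is all the drawing tells you. It is silent on the height of the saddle point, and here you need a convention, stated once: what follows is electronic energy at B3LYP-D3(BJ)/def2-SVP in the gas phase wherever nothing else is named, with each barrier counted from the minimum at the reactant end of the path. This is also the level at which the saddle point and the two minima beside it were optimised; every other level you meet below is a single point on those structures.

How high is the climb at the geometry's own level? The calculation gives a 70.1 kcal/mol barrier in electronic energy above the minimum at the reactant end of the path at B3LYP-D3(BJ)/def2-SVP in the gas phase. And where does the path end? The calculation gives a reaction energy of 33.4 kcal/mol in electronic energy between the minima at the two ends of the path at B3LYP-D3(BJ)/def2-SVP in the gas phase.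

Now the real question of today. How far does the barrier move when you change the level and keep the structures?

Begin with the nearest name, the same level stripped of its dispersion term. The calculation gives a 69.8 kcal/mol barrier in electronic energy above the minimum at the reactant end of the path at B3LYP/def2-SVP//B3LYP-D3(BJ)/def2-SVP in the gas phase. Set against the starting level, in electronic energy in the gas phase, the change from B3LYP-D3(BJ)/def2-SVP to B3LYP/def2-SVP//B3LYP-D3(BJ)/def2-SVP moves the barrier, counted from the minimum at the reactant end of the path, by 0.4 kcal/mol, which counts as about the same. The ends of the path are separated there by a reaction energy of 32.8 kcal/mol in electronic energy between the minima at the two ends of the path at B3LYP/def2-SVP//B3LYP-D3(BJ)/def2-SVP in the gas phase.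

Next in line is a level with another name throughout. It yields a 74.6 kcal/mol barrier in electronic energy above the minimum at the reactant end of the path at M06-2X/def2-TZVP//B3LYP-D3(BJ)/def2-SVP in the gas phase. What is the shift? The answer: in electronic energy in the gas phase, the change from B3LYP-D3(BJ)/def2-SVP to M06-2X/def2-TZVP//B3LYP-D3(BJ)/def2-SVP raises the barrier, counted from the minimum at the reactant end of the path, by 4.5 kcal/mol. For the two ends of the path the calculation gives a reaction energy of 32.1 kcal/mol in electronic energy between the minima at the two ends of the path at M06-2X/def2-TZVP//B3LYP-D3(BJ)/def2-SVP in the gas phase.

One level remains. Here the calculation gives a 74.0 kcal/mol barrier in electronic energy above the minimum at the reactant end of the path at ωB97M-V/def2-TZVP//B3LYP-D3(BJ)/def2-SVP in the gas phase, and for the ends of the path it gives a reaction energy of 33.0 kcal/mol in electronic energy between the minima at the two ends of the path at ωB97M-V/def2-TZVP//B3LYP-D3(BJ)/def2-SVP in the gas phase. And the shift this time? Once again against the starting level, in electronic energy in the gas phase, the change from B3LYP-D3(BJ)/def2-SVP to ωB97M-V/def2-TZVP//B3LYP-D3(BJ)/def2-SVP raises the barrier, counted from the minimum at the reactant end of the path, by 3.8 kcal/mol.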